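What number is "the barrier" of the step `C[C:9](/[CH:6]=[CH:8]/c1cccc(C(F)(F)F)c1)=[N+:3]=[N-:4]>>C[C:9]1=[CH:6][C@@H:8](c2cccc(C(F)(F)F)c2)[N:4]=[N:3]1`?

One bond has to be made, C8-N4, and none has to be broken: every atom of the reactant stays in the product. C8-N4 forms between the carbon that carries the aryl ring and the terminal nitrogen of the diazo group. C6-C9 rises to a double bond, and C8-C6 and C9-N3 each drop to a single bond. C9 keeps its methyl group, and the trifluoromethyl group stays on the aryl ring, at the meta position. The product holds a five-membered ring. As drawn, from left to right, this step is a 1,5-electrocyclisation of a vinyldiazo compound to a 3H-pyrazole.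

Three questions stand open. How high is the saddle point between the two ends? Where does that height go once the bare electronic energy gives way to zero-point energy, enthalpy and free energy? Where does the step lead?

The setting, unless another is named: electronic energy, ωB97M-V/def2-TZVP//B3LYP-D3(BJ)/def2-SVP, the gas phase, with a barrier measured from the minimum at the reactant end of the path. Taken that way, the step faces a 22.6 kcal/mol barrier at ωB97M-V/def2-TZVP//B3LYP-D3(BJ)/def2-SVP in the gas phase, in electronic energy, above the minimum at the reactant end of the path.

This is one number for one saddle point, and the same saddle point carries others. Next, the step faces a 21.7 kcal/mol barrier at ωB97M-V/def2-TZVP//B3LYP-D3(BJ)/def2-SVP in the gas phase, in electronic energy with zero-point energy, above the minimum at the reactant end of the path. Going from electronic energy to electronic energy with zero-point energy at B3LYP-D3(BJ)/def2-SVP in the gas phase moves the barrier, counted from the minimum at the reactant end of the path, by 0.9 kcal/mol: the two values count as about the same.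

The calculation then has a 20.9 kcal/mol barrier at ωB97M-V/def2-TZVP//B3LYP-D3(BJ)/def2-SVP in the gas phase, in enthalpy, above the minimum at the reactant end of the path. Going from electronic energy to enthalpy at B3LYP-D3(BJ)/def2-SVP in the gas phase lowers the barrier, counted from the minimum at the reactant end of the path, by 1.7 kcal/mol.

After that comes a 24.4 kcal/mol barrier at ωB97M-V/def2-TZVP//B3LYP-D3(BJ)/def2-SVP in the gas phase, in free energy (harmonic, 1 atm), above the minimum at the reactant end of the path. Going from electronic energy to free energy (harmonic, 1 atm) at B3LYP-D3(BJ)/def2-SVP in the gas phase raises the barrier, counted from the minimum at the reactant end of the path, by 1.8 kcal/mol.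

The soft vibrations can be handled another way. The treatment of low modes after Grimme gives each vibration an entropy between that of a harmonic oscillator and that of a free rotor, the closer to the rotor the softer the vibration, while zero-point energy and enthalpy stay harmonic. This treatment carries a 23.2 kcal/mol barrier at ωB97M-V/def2-TZVP//B3LYP-D3(BJ)/def2-SVP in the gas phase, in free energy (low modes after Grimme, 1 atm), above the minimum at the reactant end of the path. Going from electronic energy to free energy (low modes after Grimme, 1 atm) at B3LYP-D3(BJ)/def2-SVP in the gas phase moves the barrier, counted from the minimum at the reactant end of the path, by 0.6 kcal/mol: the two values count as about the same.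

One choice remains. Harmonic free energy on the other standard state comes to a 24.4 kcal/mol barrier at ωB97M-V/def2-TZVP//B3LYP-D3(BJ)/def2-SVP in the gas phase, in free energy (harmonic, 1 M), above the minimum at the reactant end of the path. With the low modes after Grimme, the step faces a 23.2 kcal/mol barrier at ωB97M-V/def2-TZVP//B3LYP-D3(BJ)/def2-SVP in the gas phase, in free energy (low modes after Grimme, 1 M), above the minimum at the reactant end of the path.

Each of these numbers belongs to the one saddle point. What remains is the end of the path, the product `CC1=C[C@@H](c2cccc(C(F)(F)F)c2)N=N1`.

The step also shows a reaction energy of -2.1 kcal/mol at B3LYP-D3(BJ)/def2-SVP in the gas phase, in electronic energy, between the minima at the two ends of the path. The step ends with a reaction energy of -12.6 kcal/mol at ωB97M-V/def2-TZVP//B3LYP-D3(BJ)/def2-SVP in the gas phase, in electronic energy, between the minima at the two ends of the path.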